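Look at what sits on the reacting atoms. On one side stands `C[C:3](C)=[N:8]C#N`: C3 carries two methyl groups and a double bond to N8, and N8 carries the cyano group. On the other side stands methane, `[CH4:9]`, a single carbon, C9, with hydrogens around it and no other group; H9 is the one hydrogen that moves.

The reaction as drawn is `C[C:3](C)=[N:8]C#N.[CH4:9]>>C[C:3](C)([NH:8]C#N)[CH3:9]`. Read across the arrow, the methane carbon ends up on C3, and H9 ends up on N8. So two bonds form, C3-C9 and N8-H9, and one breaks, C9-H9. C3-N8 drops to a single bond. C3 now carries three methyl groups, and N8 holds the cyano group and a hydrogen. The four atoms C3, N8, H9 and C9 make up the ring of four atoms at the transition state.

That leaves plain questions for anyone planning to join a methane carbon to this double bond. How high is the top of the path? Where on the path does the transition state lie? How far has each bond come there? The bond orders are of Wiberg's kind, in the IAO basis. For the heights along the way, energies are given in electronic energy at B3LYP-D3(BJ)/def2-SVP in the gas phase, unless something else is named, and a barrier is counted from the complex of the two partners.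

Take the three bonds C3-C9, N8-H9 and C9-H9 and read them where the stretch opens. 4% into the stretch of the path in which the bonds change, the electronic energy at B3LYP-D3(BJ)/def2-SVP in the gas phase stands at 33.1 kcal/mol above the complex of the two partners; C3-C9 is 2.34 Å long (bond order 0.04), N8-H9 is 1.88 Å long (0.01), C9-H9 is 1.06 Å long (0.86).

Now go to the top of the climb. Where on the path does it lie? The transition state lies at 63% of the stretch of the path in which the bonds change, and judged by how far the bond changes have come, the transition state is central. And how high is it? The climb comes out as a 79.3 kcal/mol barrier in electronic energy above the complex of the two partners at B3LYP-D3(BJ)/def2-SVP in the gas phase. Next to that comes a 78.2 kcal/mol barrier in electronic energy above the complex of the two partners at ωB97M-V/def2-TZVP//B3LYP-D3(BJ)/def2-SVP in the gas phase.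

How do the bonds compare at this saddle point? At the transition state, C9-H9 is further along than C3-C9, and C9-H9 is further along than N8-H9 at the transition state. Where along the stretch does each bond reach the midpoint of its change? C3-C9 reaches half of its change at 64% of the stretch of the path in which the bonds change; N8-H9 reaches half of its change at 71% of that stretch; C9-H9 reaches half of its change at 54% of that stretch. And how many stages are there on the way across? The path has a single stage.

Now look at the same three bonds again, this time where the stretch closes, with the methyl carbon on C3 and the hydrogen on N8. 96% into the stretch of the path in which the bonds change, the electronic energy at B3LYP-D3(BJ)/def2-SVP in the gas phase stands at 34.7 kcal/mol above the complex of the two partners; C3-C9 is 1.90 Å long (bond order 0.90), N8-H9 is 1.03 Å long (0.82), C9-H9 is 1.97 Å long (0.01). The point at 96% of that stretch is not the path's end: its energy stands 45.4 kcal/mol above the minimum at the product end of the path. The calculation gives a reaction energy in electronic energy between the minima at the two ends of the path at B3LYP-D3(BJ)/def2-SVP in the gas phase that comes to -10.7 kcal/mol.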